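`O=C1CC[N+:5](=[CH2:3])[N-:9]1.FC(F)(F)[C:8]#[CH:2]>>O=C1CC[N:5]2[CH2:3][C:8](C(F)(F)F)=[CH:2][N:9]12`

`O=C1CC[N+:5](=[CH2:3])[N-:9]1.CC[C:8]#[CH:2]>>CC[C:8]1=[CH:2][N:9]2C(=O)CC[N:5]2[CH2:3]1`

Taken from left to right as drawn, each of the two reactions is a 1,3-dipolar cycloaddition of an azomethine imine to an alkyne.

The single change between the two reactions is the group on C8: a trifluoromethyl group in the trifluoromethyl member, an ethyl group in the ethyl member. The left-hand side of both members holds `O=C1CC[N+:5](=[CH2:3])[N-:9]1`. Its ring is five-membered and carries a carbonyl group. In this molecule N5 bears a formal positive charge and a double bond to the exocyclic methylene carbon C3, and N9 bears a formal negative charge. Beside it stands a terminal alkyne, `FC(F)(F)[C:8]#[CH:2]` in the trifluoromethyl member and `CC[C:8]#[CH:2]` in the ethyl member, with a triple bond between C8 and C2 and a hydrogen on C2. The right-hand side is one neutral molecule, `O=C1CC[N:5]2[CH2:3][C:8](C(F)(F)F)=[CH:2][N:9]12` in the trifluoromethyl member and `CC[C:8]1=[CH:2][N:9]2C(=O)CC[N:5]2[CH2:3]1` in the ethyl member, with two fused five-membered rings. Two bonds are new there, C3-C8 and N9-C2. C3-N5 drops to a single bond, the triple bond C8-C2 is now a double bond, and the formal charges on N5 and N9 are gone. The changed group sits on C8 on both sides, an atom whose bonds change; on the right-hand side C8 is a ring atom.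

At neither level is a structure relaxed again: reactants and products stand as optimised at B3LYP-D3(BJ)/def2-SVP; reaction energies are ranked with their signs, the more negative being the lower, and not ranked at 1.0 kcal/mol or less apart; right-hand side less left-hand side, taken between the separate, relaxed molecules of the two sides: that is either member's reaction energy; gas phase and electronic energy are common to the four reaction energies.

The trifluoromethyl member has a reaction energy of -68.7 kcal/mol at B3LYP-D3(BJ)/def2-SVP, the ethyl member one of -60.3 kcal/mol; the trifluoromethyl member's reaction energy is the lower of the two, by 8.4 kcal/mol.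

At B3LYP-D3(BJ)/def2-TZVP the trifluoromethyl member shows a reaction energy of -59.1 kcal/mol, the ethyl member one of -50.9 kcal/mol: a difference of 8.2 kcal/mol, and the trifluoromethyl member lies lower.

Run the ethyl member's reaction forwards and the trifluoromethyl member's backwards, on paper: the energy of that exchange is the ethyl member's reaction energy less the trifluoromethyl member's.

The step from B3LYP-D3(BJ)/def2-SVP to B3LYP-D3(BJ)/def2-TZVP changes the reaction energy of the trifluoromethyl member by +9.6 kcal/mol and that of the ethyl member by +9.4 kcal/mol; the difference was +8.4 kcal/mol and becomes +8.2 kcal/mol: a change of 0.2 kcal/mol.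

For 263 counted pairs from 257 reactions of the class, by size, reaction energies shift by 9.1 kcal/mol in the median and differences change by 0.4 kcal/mol; eight in ten differences change by no more than 0.8 kcal/mol; a lower member can be named at B3LYP-D3(BJ)/def2-SVP in 197 pairs: at B3LYP-D3(BJ)/def2-TZVP the same member is lower in 189, the other in none, and the call is too close in 8; this pair is one of the pairs counted for the class.

In the case of one more pair from this class, take the difference as it stands at B3LYP-D3(BJ)/def2-SVP and use that value at B3LYP-D3(BJ)/def2-TZVP: eight pairs out of ten stay within 0.8 kcal/mol; the ranking is kept in 189 of 197 ranked pairs; one reaction energy alone shifts by 9.1 kcal/mol in the median, at least double the 0.4 kcal/mol of a difference; the counts compare one setting with the other and give no verdict on either level.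

In this pair the difference changes by 0.2 kcal/mol, within the rule's 0.8 kcal/mol; the trifluoromethyl member stays the lower member, at B3LYP-D3(BJ)/def2-SVP and at B3LYP-D3(BJ)/def2-TZVP.

How often such an estimate holds was counted on some computed cases of the class; for further cases it may hold less often.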